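`CCC[C:4]#[N+:6][S-:1].C[C:9](C)=[CH2:8]>>CCC[C:4]1=[N:6][S:1][C:9](C)(C)[CH2:8]1`

`CCC[C:4]#[N+:6][S-:1].C[C:9](C=O)=[CH2:8]>>CCC[C:4]1=[N:6][S:1][C@@:9](C)(C=O)[CH2:8]1`

Each of the two reactions drawn here, read from left to right, is a 1,3-dipolar cycloaddition of a nitrile sulfide to an alkene.

The single change between the two structures lies on C9 of the alkene: in the methyl member C9 bears two methyl groups, and in the formyl member one of these is replaced by a formyl group. The alkene of the methyl member is isobutene, that of the formyl member methacrolein, with the carbonyl carbon bonded directly to C9. The other molecule is identical in both members: a nitrile sulfide with a propyl chain on C4, in which C4, N6 and S1 make up the three-atom chain of the dipole, with the positive formal charge on N6 and the negative one on S1. In both reactions two bonds form, C4-C8 and S1-C9, and no bond is drawn as breaking. C8-C9 drops to a single bond, and C4-N6, drawn triple in the dipole, is drawn double in the product. The varied group stands on a reacting atom: C9, the atom that takes the new bond to S1. Each product is a five-membered ring of S1, N6, C4, C8 and C9, a dihydroisothiazole with the propyl chain on C4. In the methyl member's product C9 carries two methyl groups; in the formyl member's product it carries a methyl and a formyl group and is a stereocentre, drawn as one configuration.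

At 1.0 kcal/mol or less a gap counts as too close to call; both levels use one set of geometries, optimised at B3LYP-D3(BJ)/def2-SVP; a barrier means, for both members, the height above the separated molecules; all barriers here are electronic energies in the gas phase.

The methyl member comes to a barrier of 6.0 kcal/mol at B3LYP-D3(BJ)/def2-SVP, the formyl member to one of 2.3 kcal/mol, a gap of 3.7 kcal/mol with the formyl member as the lower.

At B3LYP-D3(BJ)/def2-TZVP the barrier is 9.1 kcal/mol for the methyl member and 5.2 kcal/mol for the formyl member; the formyl member's is the lower by 3.9 kcal/mol.

The barriers move by +3.1 kcal/mol for the methyl member and by +2.9 kcal/mol for the formyl member between B3LYP-D3(BJ)/def2-SVP and B3LYP-D3(BJ)/def2-TZVP; with its sign, as the formyl member's barrier less the methyl member's, the gap reads -3.7 kcal/mol and then -3.9 kcal/mol: a move of 0.2 kcal/mol.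

For the 522 pairs counted in this class, which 364 reactions make up, barriers move by 2.7 kcal/mol in the median, gaps by 0.4 kcal/mol, each taken without its sign; in eight of ten pairs the gap moves by 0.8 kcal/mol at most; of the 284 pairs whose gap is called at B3LYP-D3(BJ)/def2-SVP, the order at B3LYP-D3(BJ)/def2-TZVP is the same in 254, the reverse in none and too close to call in 30; the count takes in this pair too.

If a further pair of this class is in question, what the gap is at B3LYP-D3(BJ)/def2-SVP serves as the estimate at B3LYP-D3(BJ)/def2-TZVP, and eight of ten stay within 0.8 kcal/mol of that; against a gap's 0.4 kcal/mol, a barrier's own median move is 2.7 kcal/mol: twice as much or more; these numbers are on the change of level alone, not on how true either level is.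

For this pair the gap's move is 0.2 kcal/mol: within the 0.8 kcal/mol that covers eight cases of ten; the formyl member has the lower barrier at B3LYP-D3(BJ)/def2-SVP and at B3LYP-D3(BJ)/def2-TZVP alike: the order holds.

How often such an estimate holds was counted on some computed cases of the class; for further cases it may hold less often.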